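The forecaster thought first about which atoms of the two structures would have to meet. What, to begin with, is on the page? The reaction as drawn is `Clc1cccc([N:4]=[N+:2]=[N-:7])c1.C[C:3]#[C:1]c1ccoc1>>C[c:3]1[n:7][n:2][n:4](-c2cccc(Cl)c2)[c:1]1-c1ccoc1`. As drawn, from left to right, this step is a 1,3-dipolar cycloaddition of an azide to an alkyne. Partner A is `[N-:7]=[N+:2]=[N:4]c1cccc(Cl)c1`, which bears N2, N4 and N7, and partner B is `C[C:3]#[C:1]c1ccoc1`, which bears C1 and C3.

In partner A the chain of three nitrogens runs from N4, which carries the chlorinated benzene ring, through N2 to the bare terminus N7. In partner B the triple bond joins C3, which carries a methyl group, to C1, which carries the furan ring. Two bonds form, N4-C1 and N7-C3. The product holds a five-membered ring of three nitrogens and two carbons.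

What must be settled before anyone can claim to understand this step? Three things: how high the climb is, how long the forming bonds are at the saddle point, and where that saddle point lies along the path. On the height, the forecaster reasoned that neither partner carried a strongly withdrawing group. It thought the alkyne would be weakly polarized. It expected the groups at both alkyne ends to obstruct the approach. The forecaster concluded that the reaction would be slow, and it guessed a barrier to match. On the lengths, the forecaster mistook N7 for the more nucleophilic end of the azide, which is in fact the substituted nitrogen, N4. It expected N7-C3 to be the shorter of the two forming bonds at the saddle point, and it expected N4-C1 to stay somewhat longer at the conjugated C1. Both should still be long at that point. On the position, the forecaster reasoned that closing this ring would release much energy. It concluded that the transition state would lie early.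

What does the calculation have to say, and on what terms? Here the level is ωB97M-V/def2-TZVP//B3LYP-D3(BJ)/def2-SVP in the gas phase, energies are told in electronic energy and a barrier is measured from the separated molecules, save where something else is named. The first thing to pin down is the energy between the two ends of the step, and the calculation yields a reaction energy of -70.0 kcal/mol in electronic energy between the separate, relaxed molecules of the two sides at ωB97M-V/def2-TZVP//B3LYP-D3(BJ)/def2-SVP in the gas phase. The way up is a separate question. What does it cost to bend each partner into its saddle-point shape, and what is paid back once they interact? The 21.3 kcal/mol of electronic energy to distort partner A, the 9.8 kcal/mol of electronic energy to distort partner B and the electronic interaction energy of -17.8 kcal/mol between them add up to the barrier of 13.3 kcal/mol in electronic energy above the separated molecules at B3LYP-D3(BJ)/def2-SVP in the gas phase. Which partner pays the bigger share? The electronic distortion energy of partner B at B3LYP-D3(BJ)/def2-SVP in the gas phase, 9.8 kcal/mol, is smaller than that of partner A, 21.3 kcal/mol. Which pair of frontier orbitals lies closer in energy? The gap from the HOMO of partner A to the LUMO of partner B at B3LYP-D3(BJ)/def2-SVP, 6.3 eV, is larger than the gap from the HOMO of partner B to the LUMO of partner A at B3LYP-D3(BJ)/def2-SVP, 4.7 eV. One height remains to be named, and the calculation states it as a barrier that comes to 19.5 kcal/mol in electronic energy above the separated molecules at ωB97M-V/def2-TZVP//B3LYP-D3(BJ)/def2-SVP in the gas phase. The blind forecast of 25.5 kcal/mol for the barrier in electronic energy above the separated molecules at ωB97M-V/def2-TZVP//B3LYP-D3(BJ)/def2-SVP in the gas phase was 6.0 kcal/mol too high.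

Next comes the geometry of the saddle point. Which distances must be read there? The optimised structure has N4-C1 measuring 2.32 Å at the transition state. The forecast of 2.30 Å for N4-C1 was 0.02 Å too short, which counts as a hit. The other new contact has N7-C3 measuring 2.08 Å. The forecast of 2.20 Å for N7-C3 was 0.12 Å too long, which counts as a hit. Against what yardstick should a length be read? The product end supplies N4-C1 measuring 1.37 Å at the product end of the path and N7-C3 measuring 1.36 Å.

Lengths alone leave the matter of bonding open. By bond order is meant the Wiberg bond order in the IAO basis, by charge the IAO charge, at B3LYP-D3(BJ)/def2-SVP. The saddle point carries a bond order of 0.21 for N4-C1 at the transition state and a bond order of 0.35 for N7-C3. What of the bonds already present in the partners? Here the calculation has a bond order of 2.10 for N2-N7 and a bond order of 2.40 for C1-C3. How far have the new bonds travelled toward their final strength? N4-C1 has covered 17% of the way to its product bond order, and N7-C3 has covered 26% of the way to its product bond order. The balance between the two is expressed by a synchronicity of 0.80 at the transition state. Along the path the bonds change in one stage. The two forming bonds have made 22% of their change in bond order on average at the transition state. Where on the path does that leave the saddle point? The blind forecast that the transition state would be early holds: the saddle point is early.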